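`COC[C:3]1=[CH:6][C@@H:1](C)[O:2]1`

How long is O2-C1 at the top of the path that opens this ring, and what does getting there cost?

The step as drawn: `COC[C:3]1=[CH:6][C@@H:1](C)[O:2]1>>COC[C:3](/[CH:6]=[CH:1]/C)=[O:2]`.

As drawn, from left to right, this step is a four-electron ring opening of a 2H-oxete.

The reactant is drawn with a four-membered ring that holds one oxygen. Going round it: C1, O2, C3, C6, with the ring double bond between C3 and C6. C3 carries the methoxymethyl group, C6 carries one hydrogen, and C1 carries the methyl group and one hydrogen. C1 is a stereocentre in the reactant.

Now the bookkeeping, read off the two drawings. O2-C1 breaks. What is left is an open chain running O2, C3, C6, C1. O2-C3 rises to a double bond, which makes C3 a ketone carbon. C6-C1 rises to a double bond, drawn trans in the product. C3-C6 drops to a single bond. So one cut in the ring rewrites all four ring bonds.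

Note for later me: the bond orders are of Wiberg's kind, in the IAO basis and the charges are IAO charges.

Open points: how long is the breaking bond at the saddle point, how far has each of the four bonds come there, and does charge move between O2 and C1?

Start with the breaking bond. The optimised structures have O2-C1 measuring 1.48 Å at the reactant end of the path and O2-C1 measuring 1.96 Å at the transition state.

In bond-order terms, the transition state carries O2-C1 with a bond order of 0.52, and O2-C1 stands at 45% of its change in bond order. For the rest of the ring, the same structure has O2-C3 with a bond order of 1.33, C6-C1 with a bond order of 1.23 and C3-C6 with a bond order of 1.49.

Where between reactant and product does this structure lie? In the calculation, the saddle point is central. Do the four changes come as one event or split up? Along the path the bonds change in one stage.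

Next, the two ends of the breaking bond. The oxygen end has -0.39 e on O2 at the reactant end of the path and -0.46 e on O2 at the transition state. The carbon end has 0.13 e on C1 at the reactant end of the path and 0.12 e on C1 at the transition state.

Now the cost. Unless something else is named, an energy here is an electronic energy at B3LYP-D3(BJ)/def2-SVP in the gas phase, and a barrier is counted from the reactant at its lowest located minimum.

How high is the saddle point? The climb comes out as a 22.0 kcal/mol barrier in electronic energy above the reactant at its lowest located minimum at B3LYP-D3(BJ)/def2-SVP in the gas phase.

And where does the step end? The open chain comes out with a -29.3 kcal/mol reaction energy in electronic energy between the separate, relaxed molecules of the two sides at B3LYP-D3(BJ)/def2-SVP in the gas phase.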